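Note to self: read the drawing first. In `CCO[C:5](OCC)=[C:3]=O` two ethoxy groups sit on C5, and C5 is double-bonded to C3, which carries the carbonyl oxygen. In `C[C:2]#[CH:8]` a methyl group sits on C2, a single hydrogen sits on C8, and the triple bond runs between them. So one partner has a carbonyl carbon next to a carbon with two ethoxy groups, and the other has two alkyne ends that differ by one methyl group. Each of C5 and C3 has to pick up one alkyne carbon, and there are two ways to pair them.

Path one is the substituted carbon to carbonyl carbon path: `CCO[C:5](OCC)=[C:3]=O.C[C:2]#[CH:8]>>CCO[C:5]1(OCC)[C:3](=O)[C:2](C)=[CH:8]1`. Here C5-C8 forms and C3-C2 forms. The product is `CCO[C:5]1(OCC)[CH:8]=[C:2](C)[C:3]1=O`, with the methyl-bearing carbon bonded to C3. Path two is the unsubstituted carbon to carbonyl carbon path: `CCO[C:5](OCC)=[C:3]=O.C[C:2]#[CH:8]>>CCO[C:5]1(OCC)[C:3](=O)[CH:8]=[C:2]1C`. Here C5-C2 forms and C3-C8 forms. The product is `CCO[C:5]1(OCC)[C:3](=O)[CH:8]=[C:2]1C`, with the methyl-bearing carbon bonded to C5. Both products are drawn with a four-membered ring, and they are isomers. On both paths C5-C3 drops to a single bond, and the triple bond between C2 and C8 is drawn as a double bond in the product. No bond breaks outright on either path.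

The forecaster reasoned that the first and decisive contact would be between C3 and one alkyne carbon. It reasoned that the alkyne would push electrons into C3, while positive character would build on the other alkyne carbon. With C3 bonded to C8, that charge would sit on C2, where the methyl group should stabilize it by donation. With C3 bonded to C2, the charge would sit on the bare C8 with nothing to stabilize it. The forecaster expected that the path joining C8 to C3 would have the clearly lower barrier. It also guessed a size for that gap.

The level is ωB97M-V/def2-TZVP//B3LYP-D3(BJ)/def2-SVP in the gas phase and the energies are given in electronic energy, unless something else is named; a barrier is counted from the separated molecules. The blind forecast that the unsubstituted carbon to carbonyl carbon path would have the lower barrier holds: the barrier in electronic energy above the separated molecules at ωB97M-V/def2-TZVP//B3LYP-D3(BJ)/def2-SVP in the gas phase on the substituted carbon to carbonyl carbon path, 13.6 kcal/mol, is higher than that on the unsubstituted carbon to carbonyl carbon path, 12.2 kcal/mol. On the size of the margin, the blind forecast of 4.0 kcal/mol for the gap by which the unsubstituted carbon to carbonyl carbon path would lie below the other, both barriers taken in electronic energy above the separated molecules at ωB97M-V/def2-TZVP//B3LYP-D3(BJ)/def2-SVP in the gas phase, came out 2.6 kcal/mol too large. Between the two paths, the barrier in electronic energy above the separated molecules at ωB97M-V/def2-TZVP//B3LYP-D3(BJ)/def2-SVP in the gas phase of the unsubstituted carbon to carbonyl carbon path lies 1.4 kcal/mol below that of the substituted carbon to carbonyl carbon path. The unsubstituted carbon to carbonyl carbon path is favoured over the substituted carbon to carbonyl carbon path, of the paths computed. For the two products, the reaction energy in electronic energy between the separate, relaxed molecules of the two sides at ωB97M-V/def2-TZVP//B3LYP-D3(BJ)/def2-SVP in the gas phase on the substituted carbon to carbonyl carbon path, -59.9 kcal/mol, and that on the unsubstituted carbon to carbonyl carbon path, -59.9 kcal/mol, are about the same.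

Now the transition states themselves. Charges are IAO charges and bond orders are Wiberg bond orders in the IAO basis, at B3LYP-D3(BJ)/def2-SVP. The transition state is early in both paths. How far have the new bonds come on each path? The mean share of their change in bond order that the two forming bonds have made at the transition state of the substituted carbon to carbonyl carbon path, 21%, and that at the transition state of the unsubstituted carbon to carbonyl carbon path, 21%, are about the same. Path one shows a synchronicity of 0.42 at the transition state of the substituted carbon to carbonyl carbon path, and path two shows a synchronicity of 0.37 at the transition state of the unsubstituted carbon to carbonyl carbon path.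

Which of the two new bonds has moved on each path? C3-C2 is further along than C5-C8 at the transition state of the substituted carbon to carbonyl carbon path. On the other path, at the transition state of the unsubstituted carbon to carbonyl carbon path, C5-C2 is less advanced than C3-C8.

Charges next, starting at the carbon with the two ethoxy groups: the charge on C5 at the transition state of the substituted carbon to carbonyl carbon path, 0.23 e, is more positive than that at the transition state of the unsubstituted carbon to carbonyl carbon path, 0.20 e. The other reacting carbons on path one carry a charge of 0.24 e on C3 at the transition state of the substituted carbon to carbonyl carbon path, a charge of 0.03 e on C2 and a charge of -0.16 e on C8. Path two has a charge of 0.26 e on C3 at the transition state of the unsubstituted carbon to carbonyl carbon path, a charge of -0.20 e on C8 and a charge of 0.07 e on C2.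

The geometry level gives its own pair of barriers: the barrier in electronic energy above the separated molecules at B3LYP-D3(BJ)/def2-SVP in the gas phase on the unsubstituted carbon to carbonyl carbon path, 6.5 kcal/mol, is lower than that on the substituted carbon to carbonyl carbon path, 8.9 kcal/mol.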